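Which bonds change in `c1cc([C:9]#[C:7][CH2:6][B:4]2OCCO2)ccn1.[CH2:3]=[O:1]>>c1cc([C:9](=[C:7]=[CH2:6])[CH2:3][O:1][B:4]2OCCO2)ccn1`, and what separates the energies of its two sides? The ring in which the bonds change runs through six atoms: C9, C3, O1, B4, C6 and C7. As drawn, from left to right, this step is a propargylboration of an aldehyde, in which the far end of the triple bond takes the carbonyl carbon over a ring of six.

The left side holds two molecules. The first, `[C:7](#[C:9]c1ccncc1)[CH2:6][B:4]1OCCO1`, is a pyridine whose ring carbon opposite the nitrogen bears an alkyne, with C9 as the alkyne carbon attached to that ring and C7 as the other alkyne carbon. C6, a methylene group, links C7 to B4, the boron of a five-membered ring that also contains two oxygens and an ethylene bridge. The second molecule, `[CH2:3]=[O:1]`, is formaldehyde, with C3 as its carbon and O1 as its oxygen; two hydrogens are the only substituents on C3. The right side holds one molecule, `[CH2:6]=[C:7]=[C:9]([CH2:3][O:1][B:4]1OCCO1)c1ccncc1`, an allene running from C6 through C7 to C9. Its C6 end is a terminal methylene, and its C9 end bears the pyridine ring and the methylene C3. Two bonds are new, C9-C3 and B4-O1, and one is gone, C6-B4. C9, which takes C3, stands three bonds away from B4 on the left side. C9-C7 goes from a triple to a double bond, C7-C6 rises to a double bond, and O1-C3 drops to a single bond. B4 bears three oxygens on the right side. No atom carries a formal charge on either side.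

In this class two molecules become one; for both reaction energies the reactant side's energy is taken off the product side's: a difference between the separate, relaxed molecules of the two sides; the geometries, the harmonic frequencies and the energies all come from one level, B3LYP-D3(BJ)/def2-SVP in the gas phase; free energies are for ideal gases at 298.15 K, each species at 1 atm; the entropy term of a correction is minus that temperature times the change of entropy, so a loss of entropy gives it a plus sign. A correction of +17.2 kcal/mol leads from this step's reaction energy of -48.8 kcal/mol in electronic energy to -31.6 kcal/mol in free energy. +14.1 kcal/mol is the entropy term by itself: two freely moving molecules have become one, which trades translation and rotation for vibration; zero-point energy and thermal enthalpy make up the other +3.1 kcal/mol of the correction. Class aside, over 30,148 computed steps in which two molecules become one, none larger than 28 non-hydrogen atoms, the median of the corrections is +18.1 kcal/mol and four in five fall between +16.0 kcal/mol and +19.8 kcal/mol; so the rule by the count of molecules reads, for a step of no known class: its electronic reaction energy plus 18.1 kcal/mol, with 2.1 kcal/mol as the margin. That margin comes from the classes counted, most of them cycloadditions, and does not hold for every class: many steps that join two molecules add only about 15 kcal/mol. The 48 steps counted for this class have their median correction at +16.4 kcal/mol, and four in five of the corrections lie between +14.9 kcal/mol and +17.6 kcal/mol; this step lies inside that range. For a further step of the class: add 16.4 kcal/mol to its electronic reaction energy to obtain the one in free energy; margin 1.5 kcal/mol (how far that range reaches from its median: at least four in five of the counted steps stay within that margin); such a margin covers the correction alone and says nothing of how accurate either reaction energy is. Worked on this step, the rule by the count of molecules gives -30.7 kcal/mol; the calculation has -31.6 kcal/mol; the two lie 0.9 kcal/mol apart, inside the count's margin of 2.1 kcal/mol. By the class's median, -48.8 kcal/mol plus 16.4 kcal/mol, the estimate for this step is -32.4 kcal/mol: a gap of 0.8 kcal/mol to the computed -31.6 kcal/mol, inside the class's margin of 1.5 kcal/mol; on this step the class's rule is the closer of the two.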